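Start with the groups on and next to the reacting atoms, and read them off this reaction: `C/[N:6]=[CH:4]/[CH:1]=[CH:8]\[O:2][C:3](=O)c1ccc(Cl)cc1>>C[N:6](/[CH:4]=[CH:1]\[CH:8]=[O:2])[C:3](=O)c1ccc(Cl)cc1`. The step drawn here, read from left to right, is a 1,5-shift of an acyl group from oxygen to nitrogen.

What is the reactant? N6 carries a methyl group and is joined by a double bond to C4, which bears one hydrogen: this end of the molecule is an imine. C4 is joined by a single bond to C1, C1 by a double bond to C8, and C8 by a single bond to O2. C1 and C8 each bear one hydrogen as well. O2 in turn holds C3, the carbonyl carbon of an ester, and C3 carries its carbonyl oxygen and a benzene ring with a chlorine para to it. The other end of the molecule is therefore an enol ester.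

Which atoms link the two ends? The chain runs from N6 through C4, C1 and C8 to O2, and C3 is the atom that changes partner. Which bonds change? Two bonds change outright: N6-C3 forms and O2-C3 breaks. Four further bonds change order along the chain: N6-C4 drops to a single bond, C4-C1 rises to a double bond, C1-C8 drops to a single bond, and C8-O2 rises to a double bond. None of the bonds of the methyl group or of the chlorinated ring is among them.

What is new in the product? N6 now bears the acyl group beside its methyl group and C4, as the nitrogen of an amide, and O2 is now the oxygen of an aldehyde at C8.

On geometries from B3LYP-D3(BJ)/def2-SVP throughout: electronic energies in the gas phase, with barriers from the reactant at its lowest located minimum. At B3LYP-D3(BJ)/def2-SVP this step's barrier is 12.8 kcal/mol, at B3LYP-D3(BJ)/def2-TZVP 14.9 kcal/mol: a move by +2.1 kcal/mol. The class's own record, 96 steps computed alike: a median move of +1.9 kcal/mol, eight of ten from +0.8 kcal/mol to +2.5 kcal/mol: this step lies inside that span. In eight of ten or more of these steps the class's median, added to the barrier at B3LYP-D3(BJ)/def2-SVP, gave the barrier at B3LYP-D3(BJ)/def2-TZVP to within 1.1 kcal/mol: on a next step of the class computed alike allow for that much. This step's own sum, 14.7 kcal/mol, misses its barrier at B3LYP-D3(BJ)/def2-TZVP by 0.2 kcal/mol: within the allowance; without the median added the miss is 2.1 kcal/mol; this step is one of the 96 steps counted.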